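What is the barrier of the step `N#C[C:7](/[CH:5]=[CH:1]\[CH:8]=[CH2:6])=[CH:9]/[CH:2]=[CH2:10]>>N#C[C:7]1=[CH:5]/[CH:1]=[CH:8]\[CH2:6][CH2:10]/[CH:2]=[CH:9]\1`, and which number deserves that name? The structures come first. C6 and C10 are the two methylene ends of the chain, and each bears hydrogens alone. Their neighbours, C8 and C2, each carry one hydrogen. The cyano group is the single substituent on the chain; it sits on C7, which is joined to C5 and C9, and neither reacting atom bears it. C6-C10 forms. C6-C8, C1-C5, C7-C9 and C2-C10 each drops to a single bond, and C8-C1, C5-C7 and C9-C2 each rises to a double bond. The drawn product is an eight-membered carbon ring that keeps the cyano group.

The step drawn here, read from left to right, is an 8 pi electrocyclic ring closure of an octatetraene. The barrier is counted from the lowest conformer of the tetraene; the reactant end of the computed path is a coiled form of the chain that lies above that conformer, so the small height over that end is not the barrier of the reaction.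

Three questions are open. How high does the saddle point stand, and from which starting point? How far does that height move with the level of theory on unchanged geometries? How far does it move with the medium?

Unless the sentence names something else, read every energy as electronic energy at ωB97M-V/def2-TZVP on geometries from B3LYP-D3(BJ)/def2-SVP in the gas phase and every barrier as measured from the reactant at its lowest located minimum. On that footing the calculation finds a 14.8 kcal/mol barrier at ωB97M-V/def2-TZVP//B3LYP-D3(BJ)/def2-SVP in the gas phase, in electronic energy, above the reactant at its lowest located minimum. A second starting point gives the same saddle point a 5.4 kcal/mol barrier at ωB97M-V/def2-TZVP//B3LYP-D3(BJ)/def2-SVP in the gas phase, in electronic energy, above the minimum at the reactant end of the path.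

Next comes the level of theory. Level after level on the same structures (the saddle point and the minima on both sides, from B3LYP-D3(BJ)/def2-SVP), the barrier in electronic energy above the reactant at its lowest located minimum in the gas phase reads 12.0 kcal/mol at B3LYP-D3(BJ)/def2-SVP, 12.9 kcal/mol at M06-2X/6-31G(d), 11.1 kcal/mol at PBE0-D3(BJ)/def2-SVP and 14.8 kcal/mol at ωB97M-V/def2-TZVP. Against the level of the geometries, going from B3LYP-D3(BJ)/def2-SVP to M06-2X/6-31G(d)//B3LYP-D3(BJ)/def2-SVP, in electronic energy in the gas phase, moves the barrier, counted from the reactant at its lowest located minimum, by 0.9 kcal/mol: the two values count as about the same. Likewise, going from B3LYP-D3(BJ)/def2-SVP to PBE0-D3(BJ)/def2-SVP//B3LYP-D3(BJ)/def2-SVP, in electronic energy in the gas phase, moves the barrier, counted from the reactant at its lowest located minimum, by 0.9 kcal/mol: the two values count as about the same.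

The medium comes last, and two continuum models of one solvent open this part. At B3LYP-D3(BJ)/def2-SVP, in electronic energy, a conductor-like polarizable continuum model of acetonitrile in place of the gas phase moves the barrier, counted from the reactant at its lowest located minimum, by 0.4 kcal/mol: the two values count as about the same. Its partner model gives the next entry: at B3LYP-D3(BJ)/def2-SVP, in electronic energy, the SMD (solvation model based on density) continuum model of acetonitrile in place of the gas phase moves the barrier, counted from the reactant at its lowest located minimum, by 1.0 kcal/mol: the two values count as about the same. The second solvent receives the same pair of models. At B3LYP-D3(BJ)/def2-SVP, in electronic energy, a conductor-like polarizable continuum model of toluene in place of the gas phase moves the barrier, counted from the reactant at its lowest located minimum, by 0.2 kcal/mol: the two values count as about the same. With the other model, at B3LYP-D3(BJ)/def2-SVP, in electronic energy, the SMD (solvation model based on density) continuum model of toluene in place of the gas phase moves the barrier, counted from the reactant at its lowest located minimum, by 0.8 kcal/mol: the two values count as about the same.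

There remains the place where the step leads, the ring. The step shows a -26.1 kcal/mol reaction energy at ωB97M-V/def2-TZVP//B3LYP-D3(BJ)/def2-SVP in the gas phase, in electronic energy, between the minima at the two ends of the path. The calculation also gives a -23.5 kcal/mol reaction energy at B3LYP-D3(BJ)/def2-SVP in the gas phase, in electronic energy, between the minima at the two ends of the path.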